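`Clc1ccccc1-[n:6]1[n:2][cH:5][n:8][n:7]1`

C5-N8 and N6-N7 are the two bonds to break in `Clc1ccccc1-[n:6]1[n:2][cH:5][n:8][n:7]1>>Clc1ccccc1[N-:6][N+:2]#[CH:5].[N:8]#[N:7]`, and nothing new forms between atoms that were apart. Note to self: read the labels off the ring slowly. The ring as drawn has five atoms, four nitrogens and one carbon. Going round it: N6, N2, C5, N8, N7, and back to N6. N6 is the nitrogen that carries the aryl group, a phenyl ring with chlorine on the carbon next to the point of attachment. C5 is the one ring carbon, and it carries the one hydrogen of the ring. So C5 is bonded to N2 and N8, and N6 is bonded to N2 and N7.

Now cut C5-N8 and N6-N7. The ring opens at two places and falls into two fragments. N7 and N8, still bonded to each other, leave as dinitrogen, `N#N`. The other fragment, `[CH:5]#[N+:2][N-:6]c1ccccc1Cl`, is an open chain: the aryl group on N6, then N2, then C5 with its hydrogen. N6 stays bonded to N2, and N2 stays bonded to C5. No hydrogen moves, and the aryl ring and the carbon-chlorine bond are drawn alike on both sides.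

Bond order is the other half of the bookkeeping. C5-N2 gains bond order and is drawn as a triple bond in the chain. N7-N8 gains bond order too and is the triple bond of dinitrogen. The reactant is drawn with no formal charges. The chain is drawn with a formal minus on N6 and a formal plus on N2, and dinitrogen is neutral. Two bonds break and none forms, so one molecule gives two.

How high is the saddle point between the closed ring and the two fragments?

Energies are electronic, at B3LYP-D3(BJ)/def2-SVP; the barrier is counted from the minimum at the reactant end of the path; each number in a solvent rests on single points at the gas-phase geometries and is set against the gas phase; 0.5 kcal/mol or less counts as about the same. The calculation gives this step a barrier of 37.2 kcal/mol in the gas phase. With the conductor-like model, acetonitrile raises the barrier by 2.9 kcal/mol; toluene raises it by 1.7 kcal/mol. With SMD, acetonitrile raises the barrier by 4.3 kcal/mol; toluene raises it by 2.9 kcal/mol. Between the conductor-like model and SMD the barrier differs most for acetonitrile: by 1.4 kcal/mol, SMD's being the higher. Charges are IAO charges. The labelled atoms are the ring atoms as drawn, N6, N2, C5, N8 and N7: C5-N8 and N6-N7 break at them, and C5-N2 and N7-N8 gain bond order. The labelled atoms bear 0.37 e less charge, whatever its sign, at the transition state than at the reactant end of the path. Take 100 steps computed alike whose labelled atoms bear over 0.10 e less charge, signs aside, at the transition state: acetonitrile in the conductor-like model lowers the barrier in 31 of them, leaves it about the same in 35 and raises it in 34; this step is among the 34 with the higher barrier; in SMD acetonitrile raises this step's barrier.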